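`C[N+:7](C)([O-:6])[CH2:5][C:3]#[C:1]C1CC1`

The bond to be made is C1-O6 and the bond to be broken is C5-N7, in this reaction: `C[N+:7](C)([O-:6])[CH2:5][C:3]#[C:1]C1CC1>>C[N:7](C)[O:6][C:1](C1CC1)=[C:3]=[CH2:5]`. The step drawn here, read from left to right, is a [2,3] shift of propargylamine N-oxides to O-allenyl hydroxylamines.

On the left stands the N-oxide. N7 carries the formal plus charge and four substituents: two methyl groups, O6 and the methylene carbon C5. O6 carries the formal minus charge and has N7 as its only partner. C5 is joined to C3, and C3 is joined by a triple bond to C1. C1 bears the cyclopropyl group.

On the right stands the O-allenyl hydroxylamine, a neutral molecule with no formal charges. N7 has three substituents here, the two methyl groups and O6, and O6 is an oxygen between N7 and C1. C1-O6 is the new bond, and it puts the oxygen on the carbon that bears the cyclopropyl group. C5-N7 is lost, which leaves C5 as a methylene end. C3-C5 rises to a double bond. C1-C3, a triple bond on the left, is a double bond on the right. C3 is the middle carbon of the allene, double-bonded to C1 and C5 and bearing no other group.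

The geometries come from B3LYP-D3(BJ)/def2-SVP and stay the same at both levels; the energies are electronic, in the gas phase; by reaction energy is meant the difference between the reactant and the product, each at its lowest located minimum. For this step the calculation gives a reaction energy of -18.4 kcal/mol at B3LYP-D3(BJ)/def2-SVP and of -13.0 kcal/mol at B3LYP-D3(BJ)/def2-TZVP; the shift is +5.4 kcal/mol. Among the 36 steps counted for this class, the median shift is +4.8 kcal/mol and eight of ten fall between +4.1 kcal/mol and +6.2 kcal/mol; this step is not among those counted; it lies inside that span. Given a further step of the class, the estimate of the reaction energy at B3LYP-D3(BJ)/def2-TZVP is the value at B3LYP-D3(BJ)/def2-SVP plus 4.8 kcal/mol, with a margin of 1.4 kcal/mol, as far as that span reaches from the median; that margin is on the change of level alone. Worked on this step, -18.4 kcal/mol plus 4.8 kcal/mol makes -13.6 kcal/mol; at B3LYP-D3(BJ)/def2-TZVP the calculation gives -13.0 kcal/mol; the two values lie 0.6 kcal/mol apart, inside the margin; the rule aside, 5.4 kcal/mol separates the value at B3LYP-D3(BJ)/def2-SVP from the value at B3LYP-D3(BJ)/def2-TZVP.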